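`C/[N:9]=[N+:4](\C)[N-:5]C(=O)C(F)F.N#CC[C:8]#[CH:1]`

Five atoms, N9, N4, N5, C1 and C8, make up the ring in which the bonds change. The reaction as drawn is `C/[N:9]=[N+:4](\C)[N-:5]C(=O)C(F)F.N#CC[C:8]#[CH:1]>>C[N:9]1[N:4](C)[N:5](C(=O)C(F)F)[CH:1]=[C:8]1CC#N`. The step drawn here, read from left to right, is a 1,3-dipolar cycloaddition of an azimine to an alkyne.

The azimine `C/[N:9]=[N+:4](\C)[N-:5]C(=O)C(F)F` is a chain of three nitrogen atoms. N4 stands in the middle, bears a methyl group and carries the formal positive charge. N9, at one end of the chain, bears a methyl group and is doubly bonded to N4. N5, at the other end, carries the formal negative charge and the difluoroacetyl group. The alkyne `N#CC[C:8]#[CH:1]` has a terminal triple bond between C1, which bears the hydrogen, and C8, which bears a methylene group with the cyano group on it. The drawing pairs the ends of the chain with the alkyne carbons: N9 with C8, and N5 with C1. Two bonds form, N9-C8 and N5-C1. N9-N4 drops to a single bond. In the drawn product `C[N:9]1[N:4](C)[N:5](C(=O)C(F)F)[CH:1]=[C:8]1CC#N`, the ring runs N9, N4, N5, C1, C8, with a double bond between C1 and C8. Methyl groups stand on N9 and N4, the difluoroacetyl group on N5, the hydrogen on C1 and the methylene group on C8, and the structure carries no formal charges.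

The account now turns from the drawing to the calculation. The level is B3LYP-D3(BJ)/def2-SVP in the gas phase, the energies are given in electronic energy and a barrier is counted from the complex of the two partners, unless something else is named. By bond order is meant the Wiberg bond order in the IAO basis. The path has a single stage.

Where does the transition state lie on the way from the two separate ends of the chain to the closed ring? 41% of the stretch of the path in which the bonds change lies before the transition state. The atoms to look at there are the two pairs, N9 with C8 and N5 with C1: at 41% of the stretch of the path in which the bonds change, the electronic energy at B3LYP-D3(BJ)/def2-SVP in the gas phase is 16.9 kcal/mol above the complex of the two partners, with N9-C8 at 2.17 Å (bond order 0.34), N5-C1 at 2.10 Å (0.34).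

How high is the barrier on this path? The calculation gives a 16.9 kcal/mol barrier at B3LYP-D3(BJ)/def2-SVP in the gas phase, in electronic energy, above the complex of the two partners, and beside it stands a 19.6 kcal/mol barrier at ωB97M-V/def2-TZVP//B3LYP-D3(BJ)/def2-SVP in the gas phase, in electronic energy, above the complex of the two partners.

How far have the bond changes come at the transition state? Judged by how far the bond changes have come at the transition state, 32% on average (under 40% early, over 60% late), the transition state is early; the per cent of the stretch says where it lies on the way, which is another measure.

The same two pairs, N9 with C8 and N5 with C1, come up again at the next point of the path: at 97% of the stretch of the path in which the bonds change, the electronic energy at B3LYP-D3(BJ)/def2-SVP in the gas phase is 31.0 kcal/mol below the complex of the two partners, with N9-C8 at 1.49 Å (bond order 1.04), N5-C1 at 1.51 Å (0.94). At 97% of that stretch the path is not yet at its end: the energy there lies 18.6 kcal/mol above the minimum at the product end of the path. The step has a -49.6 kcal/mol reaction energy at B3LYP-D3(BJ)/def2-SVP in the gas phase, in electronic energy, between the minima at the two ends of the path.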